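What has to be known before anyone can name a barrier? The drawing, to begin with: `[Cl:8][c:5]1sc2n(c1)cc(-c1ccc(F)c(c1)[N+]([O-])=O)n2.C[S-:1]>>c1(-c2nc3s[c:5]([S:1]C)cn3c2)cc([N+]([O-])=O)c(F)cc1.[Cl-:8]`. The forecaster judged the ring that carries C5 a poor host for this attack. The step is an attack by an anion on an aromatic carbon that carries a halogen. In the drawing, C5 sits in a five-membered ring beside the ring sulfur, C5-S1 forms and C5-Cl8 breaks.

What stood behind that first judgement? The forecaster reasoned that the ring was electron-rich and that its bridgehead nitrogen donated a lone pair into it. It argued that no activating group sat ortho or para to C5. The forecaster judged the nitrophenyl group too remote to give direct help at C5. The thiolate was thought to be only moderately nucleophilic in the gas phase, because its charge was well stabilised. The binding between the two partners would have to be paid back as well. The forecaster concluded that all this would raise the barrier.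

And the geometry? The forecaster reasoned that sulfur and chlorine were similar in size and, mistakenly, that their anions were similar in leaving ability (chloride is a far better leaving group than a thiolate). It pictured a roughly central transition state, with C5-Cl8 and C5-S1 both stretched.

An energy now has to be asked for, and its terms have to be settled: numbers mean gas-phase free energy (low modes treated after Grimme, 298 K, 1 atm), counted from the complex of both partners. A neural network potential named OrbMol v2 produced geometries and energies.

How high is the climb? The step has a barrier that comes to 17.4 kcal/mol. The blind guess of 26.0 kcal/mol for the barrier proved 8.6 kcal/mol too high. What separates the two sides in energy? The calculation assigns the step a reaction energy of -34.4 kcal/mol from one end of the path to the other, with the products together as one complex. A single conformer and arrangement of the partners was followed, and a lower one may exist.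

Next comes the saddle point itself, and the meaning of its figures: charges and Wiberg bond orders come from GFN2-xTB. Has charge moved between the two partners? The substrate has taken up electron density at the saddle point, and the methanethiolate has given up electron density at the saddle point.

What of the bond to sulfur? The product has C5-S1 at 1.75 Å at the end of the path. The saddle point shows a C5-S1 distance of 2.46 Å at the saddle point, and the forecast of 2.15 Å for C5-S1 turned out 0.31 Å too short. Its electronic measure is a C5-S1 bond order of 0.29.

And the bond to chlorine? The optimised reactant has a C5-Cl8 distance of 1.72 Å at the start of the path. For the same bond the saddle point carries a C5-Cl8 bond order of 0.95 in the transition structure, with a C5-Cl8 distance of 1.76 Å at the saddle point. The guess of 2.20 Å for C5-Cl8 came out 0.44 Å too long. The potential was fitted to ωB97M-V with def2-TZVPD. To match DFT on steps of this kind, the energy of the saddle point was lowered by three tenths of a kcal/mol.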